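Two bonds have to be made in `CC(=O)[CH:8]=[N+:1]=[N-:6].C[C:2](C)=[CH2:5]>>CC(=O)[C@H:8]1[N:1]=[N:6][CH2:5][C:2]1(C)C`: C8-C2 and N6-C5. Nothing breaks outright, and no atom leaves. C8-N1 drops to a single bond, and C2-C5 drops to a single bond. N1-N6 is drawn double on both sides of the arrow.

What does each partner bring to these bonds? In `CC(=O)[CH:8]=[N+:1]=[N-:6]`, C8 bears an acetyl group and one hydrogen and is doubly bonded to N1. N1 has a formal positive charge and is doubly bonded to the terminal N6, which has a formal negative charge. The ends of this three-atom chain are C8 and N6. In `C[C:2](C)=[CH2:5]`, C2 bears two methyl groups and is doubly bonded to C5, a methylene end.

Which end meets which? As drawn, C8 bonds to C2, the carbon with the two methyl groups, and N6 bonds to C5, the methylene end. C2 therefore has four carbon neighbours in the product: C8, C5 and the two methyl carbons.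

What stands at the end of the step? The product `CC(=O)[C@H:8]1[N:1]=[N:6][CH2:5][C:2]1(C)C` is a ring of five atoms, running C8, N1, N6, C5, C2 and back to C8. N1-N6 is the double bond of this ring, and the formal charges are gone. C8 is now a stereocentre, with the acetyl group and its hydrogen outside the ring.

And on the way there? At the saddle point the reacting atoms form a ring of five atoms, and the carbonyl of the acetyl group is s-trans to the reacting C8-N1 double bond. Both new bonds, C8-C2 and N6-C5, belong to this one saddle point.

How high is the barrier to that saddle point, and how far does it differ from one setting to the next?

Energies are electronic, at B3LYP-D3(BJ)/def2-SVP; the barrier is counted from the complex of the two partners; each number in a solvent rests on single points at the gas-phase geometries and is set against the gas phase; 0.5 kcal/mol or less counts as about the same. For this step the calculation finds a barrier of 24.8 kcal/mol in the gas phase. The carbonyl group of the acetyl unit is drawn unchanged on both sides of the arrow. With the conductor-like model, acetonitrile raises the barrier by 0.1 kcal/mol; toluene leaves it unchanged to the tenth of a kcal/mol: both count as about the same as in the gas phase. The two methyl groups on C2 are also drawn unchanged. With SMD, acetonitrile lowers the barrier by 0.5 kcal/mol; toluene lowers it by 0.4 kcal/mol: both count as about the same as in the gas phase. For acetonitrile SMD leaves the barrier 0.6 kcal/mol below the conductor-like model's, the larger of the two gaps between the models.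

N1 and N6 are the two atoms with formal charges in the drawn reactant. By charge is meant the IAO charge. The labelled atoms are, as drawn, C8, N1 and N6 of the diazo unit and C2 and C5 of the alkene, and the bonds that change at them are C8-C2, N6-C5, C8-N1, C2-C5 and N1-N6, though the last is drawn double on both sides and changes only in its computed order. The labelled atoms bear 0.31 e less charge, whatever its sign, at the transition state than at the reactant end of the path. Of every 100 steps computed alike whose labelled atoms bear over 0.10 e less charge, signs aside, at the transition state, acetonitrile in the conductor-like model lowers the barrier in 31, leaves it about the same in 36 and raises it in 33: this step is one of the 36 with about the same barrier; in SMD acetonitrile leaves this step's barrier about the same.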